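Note to self, structures first. A dimethylamino group sits on one carbon of a carbon-carbon double bond and a formyl group sits on the other, and the partner is a three-atom chain of carbon, nitrogen and oxygen whose carbon bears one hydrogen. The step as drawn: `[CH:9]#[N+:8][O-:3].C[N:4](C)/[CH:5]=[CH:7]/C=O>>C[N:4](C)[C@@H:5]1[CH:9]=[N:8][O:3][C@H:7]1C=O`.

Go through the labels. N4 is the amine nitrogen, bonded to C5 and to two methyl groups. C5 carries one hydrogen, and C7 carries one hydrogen and the formyl carbon. In `[CH:9]#[N+:8][O-:3]`, C9 is triple-bonded to N8, N8 bears the formal plus charge and O3 bears the formal minus charge. The product has no formal charges.

What has to happen at these atoms? C9 ends up bonded to C5, and O3 ends up bonded to C7. So C9-C5 forms and O3-C7 forms in the same step, C9-N8 drops to a double bond, and C5-C7 drops to a single bond. The carbon end of the chain meets the amine-bearing carbon, and the oxygen end meets the formyl-bearing carbon.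

The product as drawn carries a five-membered ring, closed through C5, C9, N8, O3 and C7. Its dimethylamino group stays on C5 and its formyl group stays on C7, and both of these ring carbons are stereocentres as drawn, each with one hydrogen.

In the calculation the transition state has the formyl group s-cis to the reacting C5-C7 double bond. Five of the six labelled atoms form a ring there, and N4 stands outside it, which puts N4-C5, a bond that changes in computed order though it is drawn single in both reactant and product, outside that ring too.

How high is the barrier for this step? Energies are electronic, at B3LYP-D3(BJ)/def2-SVP; the barrier is counted from the complex of the two partners; each number in a solvent rests on single points at the gas-phase geometries and is set against the gas phase; 0.5 kcal/mol or less counts as about the same. The calculation gives this step a barrier of 29.1 kcal/mol in the gas phase. Acetonitrile lowers the barrier by 0.8 kcal/mol in the conductor-like model and lowers it by 1.6 kcal/mol in SMD. Toluene lowers the barrier by 0.3 kcal/mol in the conductor-like model and lowers it by 0.8 kcal/mol in SMD: the first counts as about the same as in the gas phase. Between the two solvents in the conductor-like model the barrier differs by 0.5 kcal/mol, which counts as about the same. By charge is meant the IAO charge. The labelled atoms are C9, N8 and O3 of the three-atom chain, C5 and C7 of the carbon-carbon double bond, and the amine nitrogen N4 on C5, and at them C9-C5 and O3-C7 form, C9-N8 drops to a double bond and C5-C7 drops to a single bond. The labelled atoms bear 0.33 e less charge, whatever its sign, at the transition state than at the reactant end of the path. Take 100 steps computed alike whose labelled atoms bear over 0.10 e less charge, signs aside, at the transition state: acetonitrile in the conductor-like model lowers the barrier in 31 of them, leaves it about the same in 38 and raises it in 31; this step is among the 31 with the lower barrier; in SMD acetonitrile lowers this step's barrier.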